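Let us put the step on the board and read it slowly, left to right: `CC[S+:4]([CH2:9][CH3:8])[CH-:1]C1CCC1>>[CH2:8]=[CH2:9].CC[S:4][CH2:1]C1CCC1`.

The forecaster pictured C1 as a carbanion that the neighbouring positive sulfur would steady only weakly, but was mistaken about the degree: that sulfur steadies it considerably, though C1 remains strongly basic. It reasoned that C1 would reach across to the ethyl group on the same sulfur for H8 on C8, and that C9-S4 would have to stretch at the same time.

As drawn, from left to right, this step is an alpha',beta elimination of a free sulfonium ylide over five centres, the ylide carbon taking the beta hydrogen, giving an alkene and a sulfide.

Let us see what the drawing itself tells us. S4 carries a formal positive charge and three carbon neighbours: C9 of the reacting ethyl group, a second ethyl group, and C1. That last carbon carries a formal negative charge and the cyclobutyl ring. H8 stands on C8, the outer carbon of the reacting ethyl group. On the right we have the alkene `[CH2:8]=[CH2:9]` and the sulfide `CC[S:4][CH2:1]C1CCC1`. So H8-C1 forms, H8-C8 and C9-S4 break, and C8-C9 rises to a double bond.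

Now we follow the forecaster toward its numbers. The forecaster reasoned that the ylide would lie high in energy and that two neutral closed-shell products would make the step strongly exothermic. It thought the cyclobutyl group would make C1 a somewhat stronger base and so help the transfer. The forecaster argued that the cyclic arrangement would force a bent hydrogen transfer and raise the barrier above that of an unconstrained proton transfer. The forecaster concluded with a single figure for the barrier from these arguments.

A strongly exothermic step should lean its transition state toward the reactant. The forecaster argued that the bent transfer and the stretching of C9-S4 would pull it back toward the middle. The forecaster concluded that the transition state would be central, with H8 roughly midway between C8 and C1 and still slightly closer to C8. It then assigned a length to each of the two bonds at H8.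

Now we turn to the calculation and walk along the path. The path runs in one stage, and the saddle point on it has a single imaginary frequency of 483i cm-1. What moves in that mode? Of the stretching of the three forming and breaking bonds in the imaginary mode, H8-C1 makes up 72%. Of the stretching of the three forming and breaking bonds in the imaginary mode, H8-C8 makes up 22%. Of the stretching of the three forming and breaking bonds in the imaginary mode, C9-S4 makes up 6%.

Where does the hydrogen stand at the saddle point? Let us take the new bond to C1 and look at the optimised structure, which has H8-C1 measuring 1.69 Å at the transition state, on the way to H8-C1 measuring 1.10 Å at the product end of the path. The blind forecast of 1.45 Å for H8-C1 at the transition state proved 0.24 Å too short.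

On the other side of the hydrogen, the calculation has H8-C8 measuring 1.10 Å at the reactant end of the path and H8-C8 measuring 1.23 Å at the transition state. The forecast of 1.32 Å for H8-C8 proved 0.09 Å too long, which counts as a hit.

We still have the bond to sulfur on the board, with C9-S4 measuring 1.90 Å at the reactant end of the path and C9-S4 measuring 2.37 Å at the transition state.

How far has each bond come, then? Bond orders are Wiberg bond orders in the IAO basis and charges are IAO charges, at B3LYP-D3(BJ)/def2-SVP. At the saddle point we write down an H8-C1 bond order of 0.27 at the transition state, an H8-C8 bond order of 0.68 and a C9-S4 bond order of 0.41. Beside these three we add a C8-C9 bond order of 1.27. Let us also follow the charge on the two atoms of the ylide pair. The carbon shows C1 with a charge of -0.64 e at the reactant end of the path and C1 with a charge of -0.46 e at the transition state, and the sulfur shows S4 with a charge of 0.69 e at the reactant end of the path and S4 with a charge of 0.42 e at the transition state.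

We can turn those bond orders into progress. H8-C1 has made 28% of its change in bond order, and H8-C8 has made 29% of its change in bond order. C9-S4 has made 48% of its change in bond order. At the transition state, C9-S4 is further along than H8-C1, and at the transition state, C9-S4 is further along than H8-C8. H8-C8 and H8-C1 are about equally far along at the transition state, and along the path H8-C8 and H8-C1 change together. The three forming and breaking bonds have made 35% of their change in bond order on average at the transition state. The blind forecast that the transition state would be central does not hold: the saddle point is early.

That leaves the energies, and we should fix our convention before writing any down. Here the level is ωB97M-V/def2-TZVP//B3LYP-D3(BJ)/def2-SVP in the gas phase, energies are told in electronic energy and a barrier is measured from the minimum at the reactant end of the path, save where something else is named. For the whole step the calculation gives a -29.4 kcal/mol reaction energy at ωB97M-V/def2-TZVP//B3LYP-D3(BJ)/def2-SVP in the gas phase, in electronic energy, between the minima at the two ends of the path. The climb to the saddle point comes out as a barrier of 18.3 kcal/mol at ωB97M-V/def2-TZVP//B3LYP-D3(BJ)/def2-SVP in the gas phase, in electronic energy, above the minimum at the reactant end of the path. The blind forecast of 24.0 kcal/mol for the barrier in electronic energy above the minimum at the reactant end of the path at ωB97M-V/def2-TZVP//B3LYP-D3(BJ)/def2-SVP in the gas phase proved 5.7 kcal/mol too high.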